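`N#C[C:4]([CH:3]=[CH2:1])=[CH2:7].C1CC1[CH:9]=[S:8]`

The ring in which the bonds change holds six atoms at the saddle point, C1, C3, C4, C7, S8 and C9, in the reaction `N#C[C:4]([CH:3]=[CH2:1])=[CH2:7].C1CC1[CH:9]=[S:8]>>N#C[C:4]1=[CH:3][CH2:1][C@@H:9](C2CC2)[S:8][CH2:7]1`. As drawn, from left to right, this step is a hetero-Diels-Alder reaction of a diene with a thiocarbonyl compound.

Now the drawing, as a chemist after this sulfur ring reads it. C1 and C7 are the two methylene ends of the diene, and C4 carries the cyano group. C9 carries the cyclopropyl group and is double-bonded to S8. Two new bonds form, C1-C9 and C7-S8. The C9-S8 bond drops to a single bond, C1-C3 and C4-C7 each drop to a single bond, and C3-C4 rises to a double bond. The cyano group ends up on an alkene carbon of the new ring.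

The saddle point in the calculation is endo, with cyclopropyl as the reference group. It and the minima on both sides were optimised at B3LYP-D3(BJ)/def2-SVP. Two further levels, B3LYP-D3(BJ)/def2-TZVP and M06-2X/6-311+G(d,p), are single points on those structures. A barrier in a paper is always a barrier at some level, and that leaves two plain questions. What does each level give for this one saddle point? How far apart do the numbers stand?

Unless something else is named, an energy here is an electronic energy at B3LYP-D3(BJ)/def2-SVP in the gas phase and a barrier is counted from the separated molecules. The optimised structures themselves come with a 4.4 kcal/mol barrier above the separated molecules, in electronic energy at B3LYP-D3(BJ)/def2-SVP in the gas phase. On those geometries, the same functional with another basis set gives a 7.3 kcal/mol barrier above the separated molecules, in electronic energy at B3LYP-D3(BJ)/def2-TZVP//B3LYP-D3(BJ)/def2-SVP in the gas phase. The remaining level, on the same geometries, gives an 8.3 kcal/mol barrier above the separated molecules, in electronic energy at M06-2X/6-311+G(d,p)//B3LYP-D3(BJ)/def2-SVP in the gas phase.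

Now the two ends of the step, the separated starting materials and the product `N#CC1=CC[C@@H](C2CC2)SC1`. The optimised minima come with a reaction energy of -39.4 kcal/mol between the separate, relaxed molecules of the two sides, in electronic energy at B3LYP-D3(BJ)/def2-SVP in the gas phase. On those geometries, the same functional with the other basis set comes to a reaction energy of -34.9 kcal/mol between the separate, relaxed molecules of the two sides, in electronic energy at B3LYP-D3(BJ)/def2-TZVP//B3LYP-D3(BJ)/def2-SVP in the gas phase. The remaining level, on the same geometries, comes to a reaction energy of -41.0 kcal/mol between the separate, relaxed molecules of the two sides, in electronic energy at M06-2X/6-311+G(d,p)//B3LYP-D3(BJ)/def2-SVP in the gas phase.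

Back to the saddle point, and to the distance of each of the two further levels from the barrier of the optimisation. In electronic energy in the gas phase, the change from B3LYP-D3(BJ)/def2-SVP to B3LYP-D3(BJ)/def2-TZVP//B3LYP-D3(BJ)/def2-SVP raises the barrier, counted from the separated molecules, by 2.9 kcal/mol. For the remaining level, in electronic energy in the gas phase, the change from B3LYP-D3(BJ)/def2-SVP to M06-2X/6-311+G(d,p)//B3LYP-D3(BJ)/def2-SVP raises the barrier, counted from the separated molecules, by 3.9 kcal/mol.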